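`C=[C:8]=[C:6](O)[O:9][CH3:2]`

The bonds that change in this rearrangement lie in a ring of four atoms: the methyl carbon C2, the oxygen O9 that carries it, the carbon C6 bonded to that oxygen, and the neighbouring allene carbon C8. The reactant is `C=[C:8]=[C:6](O)[O:9][CH3:2]`, in which C6 bears a hydroxyl group and the methoxy group and is doubly bonded to C8, the middle carbon of the cumulated system. The product is `C=[C:8]([C:6](O)=[O:9])[CH3:2]`, a carboxylic acid with a methyl group on C8. Read from the drawings, C2-O9 breaks and C2-C8 forms. C6-C8 drops to a single bond, and C6-O9 rises to a double bond. The terminal methylene group and the hydroxyl group are drawn alike on both sides. The methyl group thus changes its partner from oxygen to carbon, while C6 holds the other two ring atoms in place.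

Three questions arise from this reading. How long are the two bonds to the methyl carbon at the saddle point? Which of them has made the greater share of its change? And does the saddle point look like the reactant or like the product?

The saddle point and the energies are the RGD1 data set's: electronic energies at B3LYP-D3/TZVP in the gas phase, each side as the set optimised it. The set assigned the saddle point to this reaction with a trained classifier and reports no path followed from it at a DFT level. Bond orders (Wiberg, IAO basis) and IAO charges are ours, at B3LYP-D3(BJ)/def2-SVP on the set's geometries. The set lists the step the other way round, so the barrier at the set's level is counted from the set's energies of the saddle point and of the side told here as the reactant.

In the optimised saddle-point geometry the methyl carbon stands between its two partners, with 2.03 Å for C2-O9 and 2.42 Å for C2-C8 at the transition state. The bond orders that go with these lengths are a C2-O9 bond order of 0.39 and a C2-C8 bond order of 0.41. Expressed as shares of the change between the two sides, C2-O9 has made 59% of its change in bond order, and C2-C8 has made 40% of its change in bond order. On the comparison of the two: C2-O9 is further along than C2-C8 at the transition state. This compares two numbers of one structure and says nothing on what happens in time. The two bonds of the ring that only change their order are described by a C6-C8 bond order of 1.23 at the transition state and a C6-O9 bond order of 1.44. As to the position of this structure between the two sides, on average the two forming and breaking bonds stand at 50% of their change in bond order, and the saddle point is central.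

How high does a four-membered arrangement of this kind stand? The computed answer is a 52.5 kcal/mol barrier above the reactant. How do the ketene-acetal-like reactant and the acid compare in energy? The two sides are separated by a reaction energy of -55.8 kcal/mol. For the way back the calculation gives a reverse barrier of 108.2 kcal/mol above the product.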